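Which bonds have to be made in `CC[CH:7]=[C:6]=O.C1C[CH:2]=[CH:3]O1>>CC[C@H:7]1[C:6](=O)[C@@H:2]2CCO[C@H:3]12`? Two of them: C7-C3 and C6-C2. As drawn, from left to right, this step is a [2+2] cycloaddition of a ketene with an alkene to a cyclobutanone.

What are the two molecules? On the left stands `CC[CH:7]=[C:6]=O`: C6 carries the oxygen by a double bond and is doubly bonded to C7 as well, while C7 bears one hydrogen and an ethyl group. Its partner is `[CH:2]1=[CH:3]OCC1`, a five-membered ring of four carbons and one oxygen, with a double bond between C2 and C3. Which end of that double bond is which? C3 bears the ring oxygen and one hydrogen; C2 bears a ring methylene group and one hydrogen. Now pair the atoms: C7, with its ethyl group, bonds to C3, and C6 bonds to C2. What becomes of the two double bonds? C7-C6 drops to a single bond, and C2-C3 drops to a single bond. The product, `CC[C@H:7]1[C:6](=O)[C@@H:2]2CCO[C@H:3]12`, has a new four-membered ring of C7, C6, C2 and C3, fused to the five-membered ring at C2-C3; its carbonyl carbon C6 stands between C7 and C2.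

Barriers from the separated molecules, in electronic energy, in the gas phase, on geometries optimised at B3LYP-D3(BJ)/def2-SVP. 17.8 kcal/mol at B3LYP/def2-SVP, 11.6 kcal/mol at B3LYP-D3(BJ)/def2-SVP: this step's barrier moves by -6.2 kcal/mol between the two. Among the 76 steps of its class computed alike the median move is -6.1 kcal/mol; between -7.0 kcal/mol and -5.2 kcal/mol lie eight of ten: this step lies inside that span. Take the barrier at B3LYP/def2-SVP of a next step computed alike and add the median of its class; the barrier at B3LYP-D3(BJ)/def2-SVP should lie within 0.9 kcal/mol of that: it held in eight of ten or more of these steps. With nothing added this step's barriers at B3LYP/def2-SVP and at B3LYP-D3(BJ)/def2-SVP lie 6.2 kcal/mol apart; the class's median added gives a sum of 11.7 kcal/mol, 0.1 kcal/mol away: within the allowance. The 76 steps counted include this step.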